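In the reaction `Fc1cccc([C:8]2=[CH:7][CH2:1][CH:3]=[CH:6][CH2:4]2)c1>>Fc1cccc(-[c:8]2[cH:7][cH:1][cH:3][cH:6][cH:4]2)c1.[H][H]`, a fluorophenyl group sits on C8, the ring carbon next to the methylene carbon C4, and the fluorine stands meta to the bond that joins the two rings. As drawn, from left to right, this step is a loss of dihydrogen from a cyclohexa-1,4-diene to an arene. The diene `Fc1cccc([C:8]2=[CH:7][CH2:1][CH:3]=[CH:6][CH2:4]2)c1` has a ring of six members, and apart from the fluorophenyl group that ring bears only hydrogen. Neither the diene nor either product carries a formal charge. C1 and C4 are the two methylene carbons, and they stand opposite each other in the ring. Each bears two hydrogens, and one from each reacts: H1 on C1 and H4 on C4. The neighbours of C4 are C8, with the fluorophenyl group, and C6, with one hydrogen. The neighbours of C1 are C7 and C3, each with one hydrogen, and C1 has no substituent on either side. Two bonds to hydrogen break, H1-C1 and C4-H4, and one bond forms, H1-H4. Four ring bonds drawn single in the diene gain double-bond character: C1-C7, C1-C3, C8-C4 and C4-C6. The order of the two drawn double bonds, C7-C8 and C6-C3, goes down. No atom of the fluorophenyl ring has a bond on this list. New in `Fc1cccc(-[c:8]2[cH:7][cH:1][cH:3][cH:6][cH:4]2)c1` is a benzene ring in place of the diene ring, linked through C8 to the fluorophenyl ring, with C1 and C4 each bearing one hydrogen; H1 and H4 leave as `[H][H]`. Electronic energies in the gas phase, barriers from the reactant at its lowest located minimum; both levels on geometries from B3LYP-D3(BJ)/def2-SVP. -2.3 kcal/mol: by so much this step's barrier moves from B3LYP/def2-SVP, 48.6 kcal/mol, to B3LYP-D3(BJ)/def2-SVP, 46.3 kcal/mol. Over 73 steps of the class, computed alike, that change has a median of -2.3 kcal/mol; its middle eight tenths run from -2.5 kcal/mol to -1.8 kcal/mol: this step lies inside that span. The barrier at B3LYP/def2-SVP with the class's median added came within 0.5 kcal/mol of the barrier at B3LYP-D3(BJ)/def2-SVP in eight of ten or more of these steps: allow for as much on a next step of the class. For this step too the sum came within the allowance: 46.3 kcal/mol, 0.0 kcal/mol from its barrier at B3LYP-D3(BJ)/def2-SVP.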